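Student: When somebody quotes the barrier of this cycloaddition, which number do they mean?

Tutor: Let us begin with the bonds. The diene `[CH2:9]=[CH:4]/[CH:1]=[CH:8]/Cl` meets the acrylate ester `[CH2:6]=[CH:5]C(=O)OCC#N`. C9-C6 forms and C8-C5 forms, and these two new bonds join the partners into the six-membered carbocycle of `N#CCOC(=O)[C@@H:5]1[CH2:6][CH2:9][CH:4]=[CH:1][C@H:8]1Cl`. C9-C4 drops to a single bond, C1-C8 drops to a single bond and C6-C5 drops to a single bond, while C4-C1 rises to a double bond. C8 carries the chlorine and C5 carries the ester group, so the two substituents end up on neighbouring ring carbons. At the saddle point the reacting atoms form a ring of six atoms, with the diene s-cis and the approach exo.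

That is one saddle point. How high does it lie, and above what? A convention has to be fixed before any energy is named: barriers are counted from the separated molecules; unless something else is named they are given in electronic energy, in the gas phase, at ωB97M-V/def2-TZVP//B3LYP-D3(BJ)/def2-SVP. Under that convention the calculation gives a 15.5 kcal/mol barrier in electronic energy above the separated molecules at ωB97M-V/def2-TZVP//B3LYP-D3(BJ)/def2-SVP in the gas phase.

Now the starting point of the count. Two molecules that approach each other can settle into a complex on the way to the saddle point, and that complex is a zero of its own. Counted from there, the same saddle point stands as a 19.3 kcal/mol barrier in electronic energy above the complex of the two partners at ωB97M-V/def2-TZVP//B3LYP-D3(BJ)/def2-SVP in the gas phase.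

How far apart do the two zeros lie at the level of the geometry itself? There, counted from the complex of the two partners the barrier in electronic energy at B3LYP-D3(BJ)/def2-SVP in the gas phase is 5.8 kcal/mol higher than counted from the separated molecules. The depth of the complex is no sharp number here: in a double-zeta basis close partners borrow each other's basis functions, and that lowers both the complex and the transition state by a few kcal/mol against the separated molecules.

Next, the level of theory, with the structures left untouched. What does each level make of them? Set side by side, on the geometries optimised at B3LYP-D3(BJ)/def2-SVP, the saddle point's and those of the minima on both sides, the barrier in electronic energy above the separated molecules in the gas phase comes to 7.5 kcal/mol at B3LYP-D3(BJ)/def2-SVP, 18.8 kcal/mol at B3LYP/6-31G(d), 14.2 kcal/mol at M06-2X/def2-TZVP, 6.0 kcal/mol at PBE0-D3(BJ)/def2-SVP and 15.5 kcal/mol at ωB97M-V/def2-TZVP. Against the geometry's own level, in electronic energy in the gas phase, the change from B3LYP-D3(BJ)/def2-SVP to B3LYP/6-31G(d)//B3LYP-D3(BJ)/def2-SVP raises the barrier, counted from the separated molecules, by 11.3 kcal/mol. Likewise, in electronic energy in the gas phase, the change from B3LYP-D3(BJ)/def2-SVP to M06-2X/def2-TZVP//B3LYP-D3(BJ)/def2-SVP raises the barrier, counted from the separated molecules, by 6.7 kcal/mol. For the remaining functional, in electronic energy in the gas phase, the change from B3LYP-D3(BJ)/def2-SVP to PBE0-D3(BJ)/def2-SVP//B3LYP-D3(BJ)/def2-SVP lowers the barrier, counted from the separated molecules, by 1.5 kcal/mol.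

Then the medium. For acetonitrile, going from the gas phase to the SMD (solvation model based on density) continuum model of acetonitrile at B3LYP-D3(BJ)/def2-SVP, in electronic energy, moves the barrier, counted from the separated molecules, by 0.3 kcal/mol, which counts as about the same. For toluene, going from the gas phase to the SMD (solvation model based on density) continuum model of toluene at B3LYP-D3(BJ)/def2-SVP, in electronic energy, moves the barrier, counted from the separated molecules, by 0.4 kcal/mol, which counts as about the same.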